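How do these two molecules react, and how high is the barrier of that step? Start with the groups on the reacting atoms, and read them off the reaction as drawn: `F[C:1]([CH:6]=[CH2:3])=[CH2:4].O=C1OCC[C:9]1=[CH2:5]>>O=C1OCC[C@@:9]12[CH2:4][C:1](F)=[CH:6][CH2:3][CH2:5]2`. As drawn, from left to right, this step is a Diels-Alder reaction.

The diene, `[CH2:3]=[CH:6][C:1](=[CH2:4])F`, is a chain of four carbons: C4, C1, C6 and C3. One double bond joins C1 and C4, another joins C6 and C3, and the single bond C6-C1 links the two. The fluorine sits on C1, an inner carbon of the chain. C6, the other inner carbon, bears one hydrogen, and C3 and C4 are methylene ends with two hydrogens each.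

The partner, `[CH2:5]=[C:9]1CCOC1=O`, is a five-membered lactone. Its ring carbon C9 stands directly beside the lactone carbonyl carbon and is also bonded to a ring methylene. C9 carries a double bond to the methylene end C5, which lies outside the ring.

Now the changes. Two bonds form, one at each end of the diene. C3-C5 is a new bond between two methylene ends, and C4-C9 is a new bond from the other end of the diene to the ring carbon of the lactone. C5-C9 drops to a single bond. C3-C6 and C1-C4 each drop to a single bond, and C6-C1 rises to a double bond. The transition state is exo, with the reacting atoms in a ring of six atoms.

The product, `O=C1OCC[C@:9]12[CH2:5][CH2:3][CH:6]=[C:1](F)[CH2:4]2`, holds a new six-membered carbon ring that shares C9 with the lactone as a spiro centre. C9 now bears four carbons, and C1 keeps its fluorine on the new double bond to C6.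

On geometries from B3LYP-D3(BJ)/def2-SVP throughout: electronic energies in the gas phase, with barriers from the separated molecules. From B3LYP-D3(BJ)/def2-SVP to B3LYP-D3(BJ)/def2-TZVP this step's barrier goes from 11.2 kcal/mol to 14.9 kcal/mol: by +3.7 kcal/mol. For that change the class's median is +4.1 kcal/mol over 3,831 steps computed alike; eight of ten lie between +3.3 kcal/mol and +5.1 kcal/mol; this step lies inside that span. For a next step of this class computed alike: add the class's median to the barrier at B3LYP-D3(BJ)/def2-SVP and allow for 1.0 kcal/mol: so near the sum came to the barrier at B3LYP-D3(BJ)/def2-TZVP in eight of ten or more of these steps. For this step the sum is 15.3 kcal/mol and the barrier at B3LYP-D3(BJ)/def2-TZVP 14.9 kcal/mol: 0.4 kcal/mol apart, within the allowance.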